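Look at what sits on the reacting atoms in `C[Se@:9](=[O:7])[CH2:8][CH2:5]c1ccccc1F>>C[Se:9][OH:7].Fc1ccccc1[CH:5]=[CH2:8]`. Se9 carries three groups as drawn: a methyl group, O7 and the carbon chain at C8. You see O7 drawn with a double bond to selenium, and you see selenium drawn as a stereocentre. C8 is a methylene group, joined to Se9 on one side and to C5 on the other. C5 is a methylene group as well: one of its two hydrogens is named H5, and it also bears an aromatic ring with a fluorine ortho to the chain. As drawn, from left to right, this step is a selenoxide syn elimination.

Which bonds have to change? Follow H5. It starts on C5 and ends on O7, so the H5-C5 bond breaks and the H5-O7 bond forms. What happens at selenium? The C8-Se9 bond breaks, and the carbon chain leaves selenium. The Se9-O7 bond drops to a single bond. The C5-C8 bond rises to a double bond. Which atoms take part? H5, O7, Se9, C8 and C5 are the reacting atoms, and at the transition state they form a ring of five atoms. The methyl group and the aromatic ring are spectators, and the fluorine stays on its ring carbon. What do you get from the one molecule? You get two: `C[Se:9][OH:7]`, where Se9 now bears just the methyl group and O7, and `Fc1ccccc1[CH:5]=[CH2:8]`, a fluorinated styrene with a terminal methylene at C8.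

The geometries come from B3LYP-D3(BJ)/def2-SVP; the barriers, electronic energies in the gas phase, count from the reactant at its lowest located minimum. The barrier of this step: 17.3 kcal/mol at B3LYP/def2-SVP; 18.1 kcal/mol at B3LYP-D3(BJ)/def2-SVP; the move, +0.8 kcal/mol. Eight of ten of the 57 steps of its class computed alike show a move between +0.1 kcal/mol and +1.3 kcal/mol, with a median of +0.7 kcal/mol: this step lies inside that span. A next step of this class computed alike: its barrier at B3LYP/def2-SVP plus the class's median, give or take 0.6 kcal/mol, is what to expect at B3LYP-D3(BJ)/def2-SVP: it held in eight of ten or more of these steps. This step's own sum, 18.0 kcal/mol, misses its barrier at B3LYP-D3(BJ)/def2-SVP by 0.1 kcal/mol: within the allowance; without the median added the miss is 0.8 kcal/mol; this step is one of the 57 steps counted.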